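`Cc1ccc([C:9]2=[C:4](C#N)[C@H:5]3O[C@@H:7]2[CH:8]=[CH:2]3)cc1`

Two bonds have to be broken, C5-C2 and C7-C8, in the reaction `Cc1ccc([C:9]2=[C:4](C#N)[C@H:5]3O[C@@H:7]2[CH:8]=[CH:2]3)cc1>>Cc1ccc(-[c:9]2[c:4](C#N)[cH:5]o[cH:7]2)cc1.[CH:2]#[CH:8]`. The step drawn here, read from left to right, is a retro-Diels-Alder loss of an alkyne from a 7-oxanorbornadiene to a furan. The reactant, `Cc1ccc([C:9]2=[C:4](C#N)[C@H:5]3O[C@@H:7]2[CH:8]=[CH:2]3)cc1`, is a bicycle built on a six-membered carbocycle, with a single oxygen atom as a bridge across the ring. C5 and C7 are the bridgeheads: each is bonded to that oxygen and carries one hydrogen. Two carbon bridges run between them. In one, C4 and C9 are joined by a double bond; C4 bears the cyano group and C9 bears the para-methylphenyl group. In the other, C2 and C8 are joined by a double bond, and each carries one hydrogen. Loss of the two bonds named at the outset leaves C2 and C8 as a separate molecule, acetylene, `[CH:2]#[CH:8]`, in which C8-C2 is drawn as a triple bond. The other product, `Cc1ccc(-[c:9]2[c:4](C#N)[cH:5]o[cH:7]2)cc1`, is the furan, whose ring consists of the oxygen, C5, C4, C9 and C7. In that ring C5-C4 rises to a double bond and C9-C7 rises to a double bond, while C4-C9 drops to a single bond. C5 and C7 now flank the oxygen, and the two substituted carbons, C4 and C9, stand next to each other. No new bond joins two atoms that were apart in the reactant. The energies are electronic, in the gas phase; reaction energies are differences between the separate, relaxed molecules of the two sides; the two levels differ in how the energy is computed, not in the structures: the geometries are those of B3LYP-D3(BJ)/def2-SVP. From B3LYP/def2-SVP to B3LYP-D3(BJ)/def2-SVP this step's reaction energy goes from 14.2 kcal/mol to 20.1 kcal/mol: a shift of +5.9 kcal/mol. In this class, with 242 steps counted, the median shift is +7.0 kcal/mol and eight of ten fall between +5.5 kcal/mol and +10.2 kcal/mol; this step, one of those counted, lies inside that span. With a further step of this class in hand, the reaction energy at B3LYP-D3(BJ)/def2-SVP is estimated as the one at B3LYP/def2-SVP plus 7.0 kcal/mol, allowing 3.2 kcal/mol, that span's farthest reach from its median; such a margin covers the move from one level to the other and says nothing of the error left at the second. On this step: 14.2 kcal/mol plus 7.0 kcal/mol gives 21.2 kcal/mol; the value computed at B3LYP-D3(BJ)/def2-SVP is 20.1 kcal/mol, 1.1 kcal/mol away, inside the margin.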